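The bonds that have to be broken in `COC(=O)[C:3]1=[C:6]([Si](C)(C)C)[CH2:5][N:2]=[N:8][CH2:4]1>>COC(=O)[C:3]([C:6]([Si](C)(C)C)=[CH2:5])=[CH2:4].[N:2]#[N:8]` are C5-N2 and C4-N8, and no new pair of atoms is joined. The step drawn here, read from left to right, is a retro-Diels-Alder loss of dinitrogen from a 3,6-dihydropyridazine to a diene. The reactant `COC(=O)[C:3]1=[C:6]([Si](C)(C)C)[CH2:5][N:2]=[N:8][CH2:4]1` is a six-membered ring of four carbons and two nitrogens, running C3, C6, C5, N2, N8, C4 and back to C3. It holds two double bonds, one between N2 and N8 and one between C3 and C6. C4 and C5 are ring methylene carbons with two hydrogens each, C4 bonded to N8 and C5 bonded to N2. The reacting carbon C3 carries the methyl ester group, and its neighbour C6 carries the trimethylsilyl group. Breaking both carbon-nitrogen bonds opens the ring and gives two molecules. One is dinitrogen, `[N:2]#[N:8]`, in which N8-N2 rises to a triple bond. The other is the diene `[CH2:4]=[C:3]([C:6](=[CH2:5])[Si](C)(C)C)C(=O)OC`, in which C5-C6 rises to a double bond, C3-C4 rises to a double bond, and C6-C3 drops to a single bond. C4 and C5 are the two terminal methylene carbons of this diene. One level serves throughout, B3LYP-D3(BJ)/def2-SVP, and the energies are electronic; a barrier is counted from the reactant at its lowest located minimum; the geometries are those optimised in the gas phase, and a solvent model enters by single-point energies on them. In the gas phase this step's barrier is 10.6 kcal/mol; in a conductor-like polarizable continuum model of toluene it is 11.7 kcal/mol, a shift of +1.1 kcal/mol with the change of medium. Among the steps counted for the class, 345 in all, this change of medium moves the barrier by +1.0 kcal/mol in the median; +0.5 kcal/mol to +1.2 kcal/mol covers eight of ten steps; this step, itself counted, lies within that span. Where a further step of this class comes in, the barrier in the conductor-like model of toluene is estimated as the one in the gas phase plus 1.0 kcal/mol; the margin that goes with the estimate is 0.5 kcal/mol (so far does the span reach from its median); the margin tells how well the one medium's barrier can stand in for the other's, nothing on the continuum model's accuracy. Worked through for this step, 10.6 kcal/mol plus 1.0 kcal/mol equals 11.6 kcal/mol; the barrier computed in the conductor-like model of toluene is 11.7 kcal/mol, and that leaves 0.1 kcal/mol, inside the margin; without the 1.0 kcal/mol of the rule the gap is 1.1 kcal/mol.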